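Which bonds have to be made and broken in `Clc1ccccc1-c1ccc[c:8]([N:5]=[N+:9]=[N-:1])[n:4]1>>Clc1ccccc1-c1ccc[c:8]2[n:5][n:9][n:1][n:4]12`? As drawn, from left to right, this step is an azide-tetrazole ring closure. N4-N1 is the one bond that forms, and no bond breaks.

What is the molecule on the left? It is a pyridine ring with a substituent on each of the two carbons flanking the ring nitrogen N4. C8 carries the azide group, a chain of three nitrogens attached through N5 and running on through N9 to N1. As drawn, N9 bears a positive formal charge and N1 a negative one. The other carbon next to N4 carries a chlorophenyl group, with the chlorine on the ring carbon adjacent to the link between the two rings.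

What is the molecule on the right? It has a fused pair of rings and, as drawn, no formal charges. A five-membered ring of four nitrogens and one carbon shares an edge with a six-membered ring of five carbons and one nitrogen. The new ring runs from C8 through N5, N9 and N1 to N4, and the two rings share C8 and N4.

What sits at the reacting atoms? On the left, N4 has two carbon neighbours; on the right, it has three neighbours: C8, N1 and the carbon bearing the chlorophenyl group. N1, a chain end on the left, has two neighbours on the right, N9 and N4. C8 bears no hydrogen on either side: its three neighbours are N4, N5 and a ring carbon.

Electronic energies in the gas phase are used throughout; one set of geometries, optimised at B3LYP-D3(BJ)/def2-SVP, serves both levels; by reaction energy is meant the difference between the reactant and the product, each at its lowest located minimum. The reaction energy of this step is 3.8 kcal/mol at B3LYP/def2-SVP, 2.4 kcal/mol at B3LYP-D3(BJ)/def2-SVP: the reaction energy shifts by -1.4 kcal/mol. Within the class, over 401 counted steps, the median shift is -0.8 kcal/mol, with eight of ten between -1.2 kcal/mol and -0.3 kcal/mol; among those counted, this step lies under that span. Given a further step of the class, its reaction energy at B3LYP/def2-SVP less 0.8 kcal/mol stands for the one at B3LYP-D3(BJ)/def2-SVP; the margin is 0.5 kcal/mol, as far as that span reaches from the median; the margin tells how well the one level can stand in for the other in this class, not how accurate either is. Applied to this step, the rule turns 3.8 kcal/mol into 3.0 kcal/mol (less 0.8 kcal/mol); the value computed at B3LYP-D3(BJ)/def2-SVP is 2.4 kcal/mol; the difference, 0.6 kcal/mol, is outside the margin. On the same geometries the more reliable ωB97M-V/def2-TZVP gives this step a reaction energy of -3.3 kcal/mol. In electronic energy the step is therefore downhill, not uphill.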